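Start with the groups, and keep this drawing in front of you: `[OH+]=C(/[CH:6]=[CH:4]/Cl)/[CH:8]=[CH:7]/c1ccccc1>>OC1=[CH:8][C@H:7](c2ccccc2)[C@@H:4](Cl)[CH+:6]1`. One carbon carries the protonated oxygen, and two unsaturated arms leave that carbon. On one arm, C6 is double-bonded to C4, and C4 bears the chlorine. On the other arm, C8 is double-bonded to C7, and C7 bears the phenyl ring. So the two outer carbons of the arms each hold one substituent, and those two carbons are the ones that must meet.

As drawn, from left to right, this step is a Nazarov cyclisation.

What has to change? C4-C7 forms, and nothing is drawn as breaking. C4-C6 drops to a single bond. C8-C7 also drops to a single bond. Now look at the product on its own, `OC1=[CH:8][C@H:7](c2ccccc2)[C@@H:4](Cl)[CH+:6]1`. It holds a five-membered ring. Its oxygen is a plain hydroxyl group, on a ring carbon that is double-bonded to C8, and the formal positive charge stands on C6.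

That leaves you with some open questions. How long is the new bond at the saddle point? How much of the two old double bonds remains there? Does charge gather on either of the carbons that meet? Before the answers, one convention: the bond orders are of Wiberg's kind, in the IAO basis and the charges are IAO charges, at B3LYP-D3(BJ)/def2-SVP.

The calculation locates a saddle point with a single imaginary frequency of 410i cm-1. This structure has C4-C7 at 1.89 Å at the transition state and a bond order of 0.55 for C4-C7. The path then ends with C4-C7 at 1.57 Å at the product end of the path. How far along is the new bond at the saddle point? C4-C7 stands at 58% of its change in bond order at the transition state.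

And the two old double bonds? The optimised structure has a bond order of 1.28 for C4-C6 and a bond order of 1.21 for C8-C7.

Where does this structure lie between reactant and product? The saddle point is central, and the path has a single stage.

Now the charges, one carbon at a time. For the chlorine-bearing carbon, you compare a charge of -0.08 e on C4 at the reactant end of the path with a charge of -0.09 e on C4 at the transition state. For the phenyl-bearing carbon, you compare a charge of -0.01 e on C7 at the reactant end of the path with a charge of -0.06 e on C7 at the transition state.

So how high is the climb? For the energies, unless something else is named, an energy here is a free energy (harmonic, 1 M) at ωB97X-D/def2-TZVP on geometries from B3LYP-D3(BJ)/def2-SVP in the gas phase, and a barrier is counted from the reactant at its lowest located minimum. The step has a barrier in free energy (harmonic, 1 M) above the reactant at its lowest located minimum at ωB97X-D/def2-TZVP//B3LYP-D3(BJ)/def2-SVP in the gas phase that comes to 26.7 kcal/mol.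

And where does it end? The two sides are separated by a reaction energy in free energy (harmonic, 1 M) between the separate, relaxed molecules of the two sides at ωB97X-D/def2-TZVP//B3LYP-D3(BJ)/def2-SVP in the gas phase that comes to 21.0 kcal/mol.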